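Let us put one member on the board and read it slowly: `c1ccc([C:8]#[N+:6][CH2-:4])cc1.N#CC[CH:5]=[CH2:3]>>N#CC[C@@H:5]1[C:8](c2ccccc2)=[N:6][CH2:4][CH2:3]1`. On the left we have `[CH2-:4][N+:6]#[C:8]c1ccccc1`, with a phenyl ring sitting on C8. C8 is joined to N6, and N6 is joined to the methylene end C4, which carries the formal negative charge as drawn, while N6 carries the formal positive one. On the right we have the alkene `[CH2:3]=[CH:5]CC#N`. Its C3 is a bare methylene end, with nothing on it but hydrogens, and its C5 carries the group that varies.

All four members share this frame. The same molecule `[CH2-:4][N+:6]#[C:8]c1ccccc1` meets a different alkene each time, C8-C5 forms, C4-C3 forms, and C5-C3 drops to a single bond. Each product as drawn is a five-membered ring holding one nitrogen and a carbon-nitrogen double bond.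

Now let us look at what sits on C5 from one member to the next. In the cyanomethyl member, a methylene stands between C5 and the cyano group. In `[CH2:3]=[CH:5]OC`, the methoxy member, an oxygen is bonded straight to C5. In `[CH2:3]=[CH:5]C(F)(F)F`, the trifluoromethyl member, C5 bears a carbon with three fluorine atoms on it. In `[CH2:3]=[CH:5]C=O`, the formyl member, C5 bears a carbon that is double-bonded to oxygen. So we can sort them by the atom attached to C5: three members put a carbon there and one puts an oxygen. Among the three with a carbon, only the formyl member has a second double bond right next to the alkene.

What would someone predict from these drawings alone? The forecaster pictured a dipole with a high-lying filled orbital, so the barrier should depend chiefly on how low the empty orbital of the alkene lies. An electron-poor alkene should react fast and an electron-rich one should react slowly. The forecaster argued that a conjugating formyl group on C5 would lower that empty orbital the most and would give the lowest barrier. The trifluoromethyl group was thought to withdraw inductively without true conjugation, and the forecaster expected that it would sit second. With its cyano group one saturated carbon away from C5, the cyanomethyl group should act only as a weak inductive acceptor and should sit third. The methoxy group should raise the empty orbital as a strong donor, and the forecaster expected that this member would have the highest barrier.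

Before we write any energy on the board, we agree that what follows is electronic energy at ωB97M-V/def2-TZVP on geometries from B3LYP-D3(BJ)/def2-SVP in the gas phase, with each barrier counted from the separated molecules, wherever nothing else is named. The blind forecast that the barriers would rise in the order the formyl member, the trifluoromethyl member, the cyanomethyl member and the methoxy member holds: in rising order of the barrier in electronic energy above the separated molecules at ωB97M-V/def2-TZVP//B3LYP-D3(BJ)/def2-SVP in the gas phase: the formyl member, -1.7 kcal/mol; the trifluoromethyl member, 1.3 kcal/mol; the cyanomethyl member, 3.3 kcal/mol; the methoxy member, 9.5 kcal/mol. Across the four we have a range of 11.2 kcal/mol between the lowest and the highest value of the barrier in electronic energy above the separated molecules at ωB97M-V/def2-TZVP//B3LYP-D3(BJ)/def2-SVP in the gas phase in the series. Beside it stands a range of 11.9 kcal/mol between the lowest and the highest value of the barrier in electronic energy above the separated molecules at B3LYP-D3(BJ)/def2-SVP in the gas phase in the series.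

Does the reaction energy go along with the barrier here? The calculation has a reaction energy of -78.5 kcal/mol in electronic energy between the separate, relaxed molecules of the two sides at ωB97M-V/def2-TZVP//B3LYP-D3(BJ)/def2-SVP in the gas phase for the cyanomethyl member. Next to that we write a reaction energy of -73.2 kcal/mol in electronic energy between the separate, relaxed molecules of the two sides at ωB97M-V/def2-TZVP//B3LYP-D3(BJ)/def2-SVP in the gas phase for the methoxy member. Then comes a reaction energy of -79.5 kcal/mol in electronic energy between the separate, relaxed molecules of the two sides at ωB97M-V/def2-TZVP//B3LYP-D3(BJ)/def2-SVP in the gas phase for the trifluoromethyl member. The fourth entry is a reaction energy of -75.7 kcal/mol in electronic energy between the separate, relaxed molecules of the two sides at ωB97M-V/def2-TZVP//B3LYP-D3(BJ)/def2-SVP in the gas phase for the formyl member.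

Among the four members, in three of the five pairs that differ in both, the lower barrier in electronic energy above the separated molecules at ωB97M-V/def2-TZVP//B3LYP-D3(BJ)/def2-SVP in the gas phase goes with the lower reaction energy between the separate, relaxed molecules of the two sides, in the other two with the higher: the two do not go one way together; in one further pair the barrier differs though the reaction energy does not.

Now the bond lengths at the transition state.

In rising order of the length of C8-C5 at the transition state: the methoxy member, 2.36 Å; the cyanomethyl member, 2.41 Å; the trifluoromethyl member, 2.52 Å; the formyl member, 2.59 Å.

Among the four members, the C8-C5 distance at the transition state shrinks as the barrier in electronic energy above the separated molecules at ωB97M-V/def2-TZVP//B3LYP-D3(BJ)/def2-SVP in the gas phase rises.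

The other new bond comes next. Here we have C4-C3 at 2.45 Å at the transition state of the formyl member, beside C4-C3 at 2.42 Å at the transition state of the trifluoromethyl member. Then we add C4-C3 at 2.48 Å at the transition state of the cyanomethyl member, beside C4-C3 at 2.49 Å at the transition state of the methoxy member.

Let us turn from lengths to bond orders, and bond orders are Wiberg bond orders in the IAO basis, at B3LYP-D3(BJ)/def2-SVP. The two forming bonds have made 17% of their change in bond order on average at the transition state of the formyl member, and the two forming bonds have made 20% of their change in bond order on average at the transition state of the trifluoromethyl member. On the other side of the board, the two forming bonds have made 24% of their change in bond order on average at the transition state of the cyanomethyl member, and the two forming bonds have made 26% of their change in bond order on average at the transition state of the methoxy member. The transition state is early in all four members.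

How evenly do the two bonds change across the series? Here, in rising order of the synchronicity at the transition state: the formyl member, 0.75; the trifluoromethyl member, 0.89; the cyanomethyl member, 0.97, and the methoxy member, 0.99, about the same. We can then look at three of the members one at a time: at the transition state of the cyanomethyl member, C4-C3 and C8-C5 are about equally far along, and at the transition state of the trifluoromethyl member, C4-C3 and C8-C5 are about equally far along. Likewise, C8-C5 and C4-C3 are about equally far along at the transition state of the methoxy member.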